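In `COC(=O)[C:2](C#N)=[N+:5]=[N-:8].C1CC[C:6](=[S:7])C1>>COC(=O)[C@:2]1(C#N)[N:5]=[N:8][C:6]2(CCCC2)[S:7]1`, which bonds have to be made and broken, and what barrier belongs to them?

Two bonds have to be made, C2-S7 and N8-C6. C2-N5 drops to a single bond, and S7-C6 drops to a single bond. As drawn, from left to right, this step is a 1,3-dipolar cycloaddition of a diazo compound to a thiocarbonyl group.

Take the diazo compound `COC(=O)[C:2](C#N)=[N+:5]=[N-:8]` to begin with. Its carbon, C2, has three neighbours: N5, the carbon of a methyl ester group and the carbon of a cyano group. C2 carries no hydrogen. N5 stands in the middle of a chain of three atoms, C2, N5 and N8, joined by two double bonds as drawn. N5 carries a formal positive charge, and the terminal N8 carries a formal negative charge.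

The thiocarbonyl partner `C1CC[C:6](=[S:7])C1` is a ring of five carbons, and C6 is the ring member that bears S7 through the double bond. The other two neighbours of C6 are methylene carbons of that ring. C6 and S7 carry no hydrogen and no formal charge. No drawn bond breaks outright: C2 stays joined to N5, and S7 stays joined to C6.

In the product `COC(=O)[C@:2]1(C#N)[N:5]=[N:8][C:6]2(CCCC2)[S:7]1`, the new bonds close a ring of five atoms, made up of C2, N5, N8, C6 and S7, and both formal charges are gone. C2 now bears the ester group, the cyano group, N5 and S7, and it is a stereocentre as drawn. C6 now bears S7, N8 and its two methylene neighbours, and it is the atom shared by the new ring and the old carbon ring.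

The two barriers are taken from the separated molecules; one level serves throughout, B3LYP-D3(BJ)/def2-SVP, for geometries and harmonic frequencies too; free energies are for ideal gases at 1 atm each, 298.15 K; in this class two molecules meet at the saddle point. To the electronic barrier are added the changes in zero-point energy and thermal enthalpy and the entropy term, which is minus the temperature times the change in entropy. The electronic barrier of this step, 9.7 kcal/mol, becomes 23.6 kcal/mol in free energy: the correction amounts to +13.9 kcal/mol. +13.4 kcal/mol is the entropy term by itself: where two molecules moved and turned freely, one unit does so at the saddle point, and the rest has become vibration. Four in five of 44 counted steps of the class show a correction from +13.7 kcal/mol to +14.9 kcal/mol, median +14.4 kcal/mol; this step's correction lies inside that range. The rule to carry over: electronic barrier plus 14.4 kcal/mol gives the barrier in free energy, within 0.7 kcal/mol for at least four in five counted steps. This step's own sum, 24.1 kcal/mol, misses the computed 23.6 kcal/mol by 0.5 kcal/mol: inside the margin.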